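Hydroxyl groups sit on two of the reacting atoms in `[CH2:5]=[CH2:8].C=[C:6]=[C:1](O)[CH2:2]O>>C=[C:6](/[C:1](O)=[CH:2]\O)[CH2:8][CH3:5]`: one on C1 and one on C2.

The steps of one class all share one pattern of changing bonds between the same elements; in this step a carbon-carbon bond forms, a carbon-hydrogen bond forms, a carbon-hydrogen bond breaks, a carbon-carbon single bond becomes a double bond and two carbon-carbon double bonds become single bonds; the members are steps that start from two molecules, taken from a public data set and computed anew. For the class it counts which bonds change and which of them share an atom, nothing else in the molecules; no member has more than 10 non-hydrogen atoms.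

One partner is ethene, whose carbons C5 and C8 carry hydrogens alone. The other is an allene with C6 at its centre, double-bonded to C1 and to a methylene end. C1 is joined by a single bond to C2, a carbon with two hydrogens, of which H2 is one. That hydrogen passes between the molecules: the C2-H2 bond breaks and the C5-H2 bond forms. C8, the other carbon of ethene, bonds to the centre of the allene, and C8-C6 forms. C8-C5 drops to a single bond, C1-C6 drops to a single bond, and C1-C2 rises to a double bond. At the saddle point the reacting atoms H2, C2, C1, C6, C8 and C5 form a ring of six atoms. The product is new in two places: an ethyl group on C6, built from C8 and C5 with the former H2 now on C5, and a double bond between C1 and C2 with a hydroxyl group on each of these carbons.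

Both barriers are electronic energies in the gas phase, counted from the separated molecules, on geometries from B3LYP-D3(BJ)/def2-SVP. The barrier of this step: 23.3 kcal/mol at B3LYP-D3(BJ)/def2-SVP; 31.1 kcal/mol at ωB97M-V/def2-TZVP; the move, +7.8 kcal/mol. Eight of ten of the 41 steps of its class computed alike show a move between +7.5 kcal/mol and +10.1 kcal/mol, with a median of +8.4 kcal/mol: this step lies inside that span. The barrier at ωB97M-V/def2-TZVP of a next step computed alike is estimated by its barrier at B3LYP-D3(BJ)/def2-SVP with the class's median added, give or take 1.7 kcal/mol: in the class itself that held for eight of ten or more of the steps. This step's own barriers, 23.3 kcal/mol at B3LYP-D3(BJ)/def2-SVP and 31.1 kcal/mol at ωB97M-V/def2-TZVP, differ by 7.8 kcal/mol; the sum with the median, 31.7 kcal/mol, is 0.6 kcal/mol off, within the allowance. This step is itself among the 41 steps counted.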